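`C[N:4]1[CH2:1][C@@H:3](C(F)(F)F)[C:9]1=O`

Do you see which bonds have to be made and broken, C3-C9 and C1-N4 among them? Take the reaction as drawn: `C[N:4]1[CH2:1][C@@H:3](C(F)(F)F)[C:9]1=O>>C[N:4]=[C:9]=O.FC(F)(F)[CH:3]=[CH2:1]`. The step drawn here, read from left to right, is a [2+2] cycloreversion of a beta-lactam to an alkene and an isocyanate. On the left you have one molecule, the beta-lactam `C[N:4]1[CH2:1][C@@H:3](C(F)(F)F)[C:9]1=O`. What is its ring? Four atoms: N4, C1, C3 and C9. Which ring bonds are lost? C3-C9 breaks and C1-N4 breaks, two bonds that share no atom. On the right you have two molecules. The alkene `FC(F)(F)[CH:3]=[CH2:1]` holds C1 and C3, and C3-C1 rises to a double bond. The isocyanate `C[N:4]=[C:9]=O` holds N4 and C9, and N4-C9 rises to a double bond. Does any new bond join atoms that were apart in the ring? None does: both double bonds stand between atoms already bonded in the beta-lactam. What sits at these four atoms? C3 carries the trifluoromethyl group and is the stereocentre of the beta-lactam, and the alkene has no stereocentre. C1 is a methylene carbon in the ring and the terminal carbon of the alkene. N4 carries the methyl group, and C9 carries the carbonyl oxygen.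

In this class one molecule becomes two; energies, geometries and harmonic frequencies alike come from B3LYP-D3(BJ)/def2-SVP, gas phase; for both reaction energies the reactant side's energy is taken off the product side's: a difference between the separate, relaxed molecules of the two sides; free energies are for ideal gases at 298.15 K, each species at 1 atm. The correction of this step is -17.3 kcal/mol: its reaction energy is 19.6 kcal/mol in electronic energy and 2.3 kcal/mol in free energy. -14.5 kcal/mol is the entropy term by itself: splitting one molecule into two trades vibration for translation and rotation; the remaining -2.8 kcal/mol of the correction comes from zero-point energy and thermal enthalpy. Taking every class together, over 8,144 computed steps in which one molecule becomes two, none larger than 24 non-hydrogen atoms, the middle one of the corrections is -15.1 kcal/mol; four in five stay between -17.1 kcal/mol and -13.3 kcal/mol; where no class is known, take 15.1 kcal/mol off the electronic reaction energy and keep a margin of 2.0 kcal/mol. That margin comes from the steps counted, most of which lose a small molecule, and does not hold for every class: many steps that split a molecule take off about 18 kcal/mol. The 46 steps counted for this class have their median correction at -16.8 kcal/mol, and four in five of the corrections lie between -17.9 kcal/mol and -16.2 kcal/mol; this step lies inside that range. To estimate the reaction energy in free energy of a further step of this class, take 16.8 kcal/mol off its electronic reaction energy and allow 1.1 kcal/mol (how far that range reaches from its median); the two margins come from how far the corrections scatter; the error of the level itself is in neither. The coarser rule, worked on this step, gives 4.5 kcal/mol where the calculation has 2.3 kcal/mol: 2.2 kcal/mol apart, outside the coarser rule's margin of 2.0 kcal/mol. With the class known, 19.6 kcal/mol less 16.8 kcal/mol comes to 2.8 kcal/mol, which leaves 0.5 kcal/mol to the computed 2.3 kcal/mol, inside the class's margin of 1.1 kcal/mol; here the class's rule comes nearer.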